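`[H]/N=[C:6](/N)[N:8](N)/[C:5](N)=[N:4]/[H]`

Look with me at the ring of atoms in which the bonds change. It has four members: C6, N8, C5 and N4. Here is the whole reaction with its labels: `[H]/N=[C:6](/N)[N:8](N)/[C:5](N)=[N:4]/[H]>>[H]/N=[C:6](/N)[NH:4]/[C:5](N)=[N:8]/N`.

What do the drawn structures tell you? In the reactant `[H]/N=[C:6](/N)[N:8](N)/[C:5](N)=[N:4]/[H]`, N8 carries an amino group and is tied to two carbons, C6 and C5. Each of these carbons bears an amino group of its own and an imine nitrogen. The imine nitrogen on C5 is N4, and it carries one hydrogen. In the product `[H]/N=[C:6](/N)[NH:4]/[C:5](N)=[N:8]/N`, C6 is attached to N4, and N8 is attached to C5 alone, still holding its amino group. So the carbon C6, with everything it carries, moves from one nitrogen to the other across C5.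

Now name the bonds. C6-N4 forms. N8-C6 breaks. Inside the ring, N8-C5 rises to a double bond, and C5-N4 drops to a single bond. N4 keeps its hydrogen throughout.

That leaves you with questions which the drawings cannot settle. How high is the barrier for passing through this ring of four atoms? Where on the path does the transition state lie? How do the lengths of C6-N4 and N8-C6 stand near the top, and how at the end? Does the path run in one stage or in several?

We need two conventions in order to read anything. The one for the bonds: bond orders are Wiberg bond orders in the IAO basis. The one for the energies: what follows is electronic energy at B3LYP-D3(BJ)/def2-SVP in the gas phase wherever nothing else is named, with each barrier counted from the minimum at the reactant end of the path.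

Start with the overall shape of the path. In the calculation, the path has a single stage. And where is the top? The computed profile shows that the transition state comes at 47% of the stretch of the path in which the bonds change. As to its character, judged by how far the bond changes have come, the transition state is central.

How high is that top? The climb from the reactant comes out as a barrier in electronic energy above the minimum at the reactant end of the path at B3LYP-D3(BJ)/def2-SVP in the gas phase that comes to 53.0 kcal/mol. On the same geometries, a second level yields a barrier in electronic energy above the minimum at the reactant end of the path at ωB97M-V/def2-TZVP//B3LYP-D3(BJ)/def2-SVP in the gas phase that comes to 51.8 kcal/mol.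

Now walk along the path yourself. Stop close to the summit and look at C6, which sits between its two nitrogen neighbours N8 and N4. What are the two distances, and what are the two bond orders? The optimised path has this: at 49% of the stretch of the path in which the bonds change the electronic energy at B3LYP-D3(BJ)/def2-SVP in the gas phase is 52.7 kcal/mol above the minimum at the reactant end of the path, with C6-N4 at 1.84 Å (bond order 0.51), N8-C6 at 1.89 Å (0.43).

You may also ask where each of the two bonds reaches its midpoint. For the bond to the old partner, N8-C6 is half changed at 45% of the stretch of the path in which the bonds change. For the bond to the new partner, C6-N4 is half changed at 50% of that stretch.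

What is left to look at? Go on to the product end of the stretch. Keep your eye on the same two distances from C6, and on the energy that remains above the starting minimum. There, at 100% of the stretch of the path in which the bonds change the electronic energy at B3LYP-D3(BJ)/def2-SVP in the gas phase is 15.8 kcal/mol above the minimum at the reactant end of the path, with C6-N4 at 1.46 Å (bond order 0.95), N8-C6 at 2.41 Å (0.02).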